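`C[C@:9]1(c2c(F)c(F)c(F)c(F)c2F)[CH2:7][C:6](=O)[O:1]1`

The drawing puts a methyl group and a pentafluorophenyl ring on C9, two hydrogens on C7 and a carbonyl oxygen on C6, in this reaction: `C[C@:9]1(c2c(F)c(F)c(F)c(F)c2F)[CH2:7][C:6](=O)[O:1]1>>C[C:9](c1c(F)c(F)c(F)c(F)c1F)=[O:1].O=[C:6]=[CH2:7]`. As drawn, from left to right, this step is a [2+2] cycloreversion of a beta-lactone to a ketene and a carbonyl compound.

The starting material is a lactone built on a four-membered ring of three carbons and one oxygen. Going round it, O1 is joined to C9, C9 to C7, C7 to C6, and C6 back to O1. C6 is the ester carbon, with O1 as its single-bonded oxygen. C9 bears four different partners, namely O1, C7, the methyl group and the aryl ring, and the drawing gives it a fixed configuration. The aryl ring has fluorine on all five free positions, including the two beside its link to C9.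

The product side holds two molecules. One is a methyl ketone: C9 is its carbonyl carbon, with O1 as the carbonyl oxygen, flanked by the methyl group and the pentafluorophenyl ring. With three partners, C9 is a stereocentre no longer. The other molecule is the simple ketene, a chain of three heavy atoms: a methylene end at C7, then C6, then the oxygen that was the lactone's carbonyl oxygen.

The right side has no link between atoms that were unlinked on the left. Two bonds break, C7-C9 and O1-C6, on opposite sides of the ring. C7-C6 rises to a double bond. C9-O1 rises to a double bond.

The energies are electronic, in the gas phase; the two levels differ in how the energy is computed, not in the structures: the geometries are those of B3LYP-D3(BJ)/def2-SVP; by reaction energy is meant the difference between the separate, relaxed molecules of the two sides. The reaction energy of this step is 27.4 kcal/mol at M06-2X/def2-TZVP, 29.2 kcal/mol at ωB97M-V/def2-TZVP: a shift of +1.8 kcal/mol. For this class (167 counted steps), the median shift is +1.6 kcal/mol and eight of ten fall between +1.0 kcal/mol and +2.1 kcal/mol; this step, one of those counted, lies inside that span. On a further step of the class, the reaction energy at ωB97M-V/def2-TZVP is estimated as the one at M06-2X/def2-TZVP plus 1.6 kcal/mol, allowing 0.6 kcal/mol, as far as that span reaches from the median; the margin tells how well the one level can stand in for the other in this class, not how accurate either is. Applied to this step, the rule turns 27.4 kcal/mol into 29.0 kcal/mol (plus 1.6 kcal/mol), against 29.2 kcal/mol at ωB97M-V/def2-TZVP, a gap of 0.2 kcal/mol, inside the margin.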